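Question: for the step `c1(c(F)cccc1)Cn1c2[n:1]cccc2c(n1)-c1ncc(C#N)c(N)n1.C[CH2:2][Br:6]>>c12c(ccc[n+:1]2[CH2:2]C)c(nn1Cc1ccccc1F)-c1ncc(C#N)c(N)n1.[Br-:6]`, how high is the barrier and how long are N1-C2 and C2-Br6 at the transition state?

The forecaster reasoned from the structures that two neutral molecules would give an ion pair here. The forecaster reasoned that N1 would use its in-plane lone pair to attack C2 from the back. It argued that the electronic energy alone would have to pay for the charge separation. It expected a late transition state for that reason, with much of the charge developed and the leaving bromide stretched. Several features were thought to push the barrier up beyond that of a simple pyridine. The forecaster expected the methyl group on C2 to add to the barrier. It expected the fluorobenzyl substituent near the approach to C2 to do the same. The forecaster reasoned that the pyrimidine with its cyano group would lower the nucleophilicity of N1. It thought the amino group would offset this slightly. Against this, the forecaster expected the large polarizable framework to stabilise the developing charge. It expected dispersion contact between the bromoethane and the rings to lower the transition state. It judged that these effects would balance at its figure for the barrier. For the geometry, the forecaster reasoned that late character would stretch C2-Br6 beyond its normal length. It expected N1-C2 to be fairly short at the saddle point. It expected that bond to remain clearly longer than the final one in the product. It thought hindrance around N1 would keep the bond from being any shorter.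

What happens here is a displacement of halide from an alkyl halide by a pyridine-type ring nitrogen. The structures and energies rest on the neural network potential OrbMol v2. The measure is gas-phase electronic energy, from the separate molecules, unless noted. The calculation arrives at a barrier of 29.2 kcal/mol for this step. The blind guess of 26.0 kcal/mol for the barrier came out 3.2 kcal/mol too low. A single starting conformer lies behind the barrier.

GFN2-xTB yielded both the charges and the Wiberg bond orders. How far have the two bonds changed? They show an N1-C2 bond order of 0.36 at the saddle point and a C2-Br6 bond order of 0.50. For the carbon-bromine bond, the calculation sets C2-Br6 at 1.96 Å in the path's first minimum beside C2-Br6 of length 2.57 Å at the saddle. The guess of 2.55 Å for C2-Br6 was 0.02 Å too short. Next comes the bond to nitrogen, with an N1-C2 distance of 1.48 Å at the end of the path beside N1-C2 measuring 1.97 Å in the transition structure. The guess of 2.03 Å for N1-C2 lay 0.06 Å too long. The potential was trained to match ωB97M-V/def2-TZVPD.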